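The ring of atoms in which the bonds change belongs to this reaction: `C[CH:6](C)[CH2:5][O:2][C:7](C(F)(F)F)=[O:8]>>C[C:6](C)=[CH2:5].FC(F)(F)[C:7](=[O:2])[OH:8]`. As drawn, from left to right, this step is an ester pyrolysis (syn elimination of an acid from a carboxylic or carbonic ester). At the saddle point the reacting atoms form a ring of six atoms: H6, C6, C5, O2, C7 and O8, each joined to its neighbour in that sequence, with O8 closing the ring to H6. The drawn reactant, `C[CH:6](C)[CH2:5][O:2][C:7](=[O:8])C(F)(F)F`, is isobutyl trifluoroacetate, an open-chain molecule with no formal charge on any atom. C6 is a tertiary carbon that bears two methyl groups, the hydrogen H6 and the methylene carbon C5. C5 bears two further hydrogens and the ester oxygen O2. O2 is bonded to the carbonyl carbon C7, which holds the carbonyl oxygen O8 by a double bond and also bears a trifluoromethyl group. Two bonds break, H6-C6 and C5-O2, and one forms, H6-O8. The other three bonds of the ring change their order: C6-C5 rises to a double bond, O2-C7 rises to a double bond, and C7-O8 drops to a single bond. The methyl groups stay on C6 and the trifluoromethyl group stays on C7. Two molecules result. In `[CH2:5]=[C:6](C)C`, isobutene, the new double bond joins C6, with its two methyl groups, to C5, now a methylene end. In `[O:2]=[C:7]([OH:8])C(F)(F)F`, trifluoroacetic acid, the former ester oxygen O2 is the carbonyl oxygen, and the former carbonyl oxygen O8 bears the former H6. In this class one molecule passes through the saddle point; level, geometries and harmonic frequencies: B3LYP-D3(BJ)/def2-SVP, gas phase; both barriers count from the reactant at its lowest located minimum. The energy that vibrations keep at absolute zero, the zero-point energy, differs between starting point and saddle point: that difference is added. A correction of -4.8 kcal/mol leads from 48.0 kcal/mol in electronic energy to 43.2 kcal/mol with zero-point energy. Over 208 counted reactions of the class: a median of -4.7 kcal/mol, -5.1 kcal/mol to -4.2 kcal/mol for four in five. What to try on a further reaction of the class: take off 4.7 kcal/mol, allow a margin of 0.5 kcal/mol; at least four cases in five stayed inside that. Here: 43.3 kcal/mol with the median correction, 43.2 kcal/mol by the calculation: 0.1 kcal/mol apart, inside the margin.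

How often such an estimate holds was counted on some computed cases of the class; for further cases it may hold less often.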